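`CC[C:2]([CH+]/[CH:1]=[CH:8]/C)=[CH2:6]`

An ethyl group sits on C2 and a methyl group on C8 in the reaction as drawn, `CC[C:2]([CH+]/[CH:1]=[CH:8]/C)=[CH2:6]>>CC[C+:2]1C=[CH:1][C@H:8](C)[CH2:6]1`. As drawn, from left to right, this step is a 4 pi electrocyclic ring closure of a pentadienyl cation. The reactant is an open chain of five carbons, running C6, C2, an unlabelled carbon, C1 and C8. C6 is a methylene end, doubly bonded to C2. C2 carries the ethyl group and no hydrogen. The unlabelled carbon between C2 and C1 bears one hydrogen and the formal positive charge. C1 bears one hydrogen and is doubly bonded to C8. C8, the other end of the chain, bears one hydrogen and the methyl group, and as drawn that methyl group stands trans to the cationic carbon across C1-C8. The two double bonds flank the cationic carbon, one on each side. One bond forms in this step: C6-C8 joins the two ends of the chain. C6-C2 drops to a single bond, and C1-C8 drops to a single bond. No bond breaks. The product is a five-membered carbocycle, closed by C6-C8. The formal positive charge now stands on C2, beside the ethyl group, and the one double bond of the ring joins C1 to the unlabelled carbon. C8 is now a stereocentre, drawn with a defined configuration, and bears the methyl group, one hydrogen and the new bond to C6, a ring methylene. Electronic energies in the gas phase, barriers from the reactant at its lowest located minimum; both levels on geometries from B3LYP-D3(BJ)/def2-SVP. This step's barrier reads 13.8 kcal/mol at B3LYP/def2-SVP and 11.9 kcal/mol at B3LYP-D3(BJ)/def2-SVP, a move by -1.9 kcal/mol. Of its class 188 steps are computed alike: for them that move has a median of -1.3 kcal/mol, and eight of ten lie between -2.4 kcal/mol and -0.2 kcal/mol: this step lies inside that span. For a next step of this class computed alike: add the class's median to the barrier at B3LYP/def2-SVP and allow for 1.1 kcal/mol: in eight of ten or more of these steps the sum lay that near the barrier at B3LYP-D3(BJ)/def2-SVP. For this step the sum is 12.5 kcal/mol and the barrier at B3LYP-D3(BJ)/def2-SVP 11.9 kcal/mol: 0.6 kcal/mol apart, within the allowance; with nothing added the two barriers lie 1.9 kcal/mol apart; this step is itself among the 188 steps counted.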